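Read the groups off the drawing first: `CO/[CH:9]=[CH:5]/[CH:3]=[CH:8]/COC/[CH:1]=[CH:7]/C>>CO[C@@H:9]1[C@H:7](C)[C@H:1]2COC[C@@H:8]2[CH:3]=[CH:5]1`. C9 carries a methoxy group, C7 carries a methyl group, and a chain of methylene, oxygen and methylene ties C8 to C1. The four carbons C9, C5, C3 and C8 make up the diene, and C1 and C7 are the alkene partner. Two bonds form, C8-C1 and C9-C7. C3-C5 rises to a double bond, while C8-C3, C5-C9 and C1-C7 each drops to a single bond. The product carries a six-membered carbon ring fused to a five-membered ring that holds the oxygen.

The step drawn here, read from left to right, is an intramolecular Diels-Alder reaction.

This path runs through a trans ring fusion at the transition state. What should a chemist looking only at the drawing make of it? The forecaster reasoned that the electronic pairing would be poor. It reasoned that the methoxy group on C9 and the methyl group on C7 would both feed electrons into their partners. It expected no push and pull to ease the climb, only the help of an intramolecular link. The forecaster thought the short link would twist the diene and pinch the angles at the oxygen. It also expected a cost for folding the chain out of its extended shape. The forecaster judged that a trans fusion would be a little harder to reach than a cis one. For the overall energy change, the forecaster reasoned that trading two pi bonds for two sigma bonds should release a great deal of energy. It expected the fused framework and the neighbouring methoxy and methyl groups to hand some of that back.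

To size the climb, note that unless something else is named, an energy here is an electronic energy at ωB97M-V/def2-TZVP on geometries from B3LYP-D3(BJ)/def2-SVP in the gas phase and a barrier is counted from the reactant at its lowest located minimum. The calculation gives a 29.5 kcal/mol barrier at ωB97M-V/def2-TZVP//B3LYP-D3(BJ)/def2-SVP in the gas phase, in electronic energy, above the reactant at its lowest located minimum. The blind forecast of 28.0 kcal/mol for the barrier in electronic energy above the reactant at its lowest located minimum at ωB97M-V/def2-TZVP//B3LYP-D3(BJ)/def2-SVP in the gas phase lies 1.5 kcal/mol under the calculated value and counts as a hit.

That figure is the bare one, and a working chemist will want to see what the other kinds of energy make of the same saddle point. Zero-point energy brings a 29.6 kcal/mol barrier at ωB97M-V/def2-TZVP//B3LYP-D3(BJ)/def2-SVP in the gas phase, in electronic energy with zero-point energy, above the reactant at its lowest located minimum. Enthalpy brings a 28.5 kcal/mol barrier at ωB97M-V/def2-TZVP//B3LYP-D3(BJ)/def2-SVP in the gas phase, in enthalpy, above the reactant at its lowest located minimum.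

The free energy of activation is the free-energy difference between the saddle point and the starting minimum, the quantity that governs the rate at a given temperature. The plain harmonic treatment has a 32.5 kcal/mol barrier at ωB97M-V/def2-TZVP//B3LYP-D3(BJ)/def2-SVP in the gas phase, in free energy (harmonic, 1 atm), above the reactant at its lowest located minimum. Handling the low modes differently brings a 31.4 kcal/mol barrier at ωB97M-V/def2-TZVP//B3LYP-D3(BJ)/def2-SVP in the gas phase, in free energy (low modes after Grimme, 1 atm), above the reactant at its lowest located minimum. A switch of standard state on the harmonic figure brings a 32.5 kcal/mol barrier at ωB97M-V/def2-TZVP//B3LYP-D3(BJ)/def2-SVP in the gas phase, in free energy (harmonic, 1 M), above the reactant at its lowest located minimum. The same switch on the low-mode figure brings a 31.4 kcal/mol barrier at ωB97M-V/def2-TZVP//B3LYP-D3(BJ)/def2-SVP in the gas phase, in free energy (low modes after Grimme, 1 M), above the reactant at its lowest located minimum.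

So far every figure has been counted from the reactant at its lowest located minimum. The minimum at the reactant end of the path is a starting point of its own, and from it the calculation has a 23.7 kcal/mol barrier at ωB97M-V/def2-TZVP//B3LYP-D3(BJ)/def2-SVP in the gas phase, in electronic energy, above the minimum at the reactant end of the path.

Last comes where the step leads. The path ends with a -32.4 kcal/mol reaction energy at ωB97M-V/def2-TZVP//B3LYP-D3(BJ)/def2-SVP in the gas phase, in electronic energy, between the minima at the two ends of the path. The geometry level has a -26.8 kcal/mol reaction energy at B3LYP-D3(BJ)/def2-SVP in the gas phase, in electronic energy, between the minima at the two ends of the path. The step also has a -30.3 kcal/mol reaction energy at ωB97M-V/def2-TZVP//B3LYP-D3(BJ)/def2-SVP in the gas phase, in electronic energy, between the reactant and the product, each at its lowest located minimum. The blind forecast of -30.0 kcal/mol for the reaction energy in electronic energy between the reactant and the product, each at its lowest located minimum at ωB97M-V/def2-TZVP//B3LYP-D3(BJ)/def2-SVP in the gas phase lies 0.3 kcal/mol over the calculated value and counts as a hit.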